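Notes to self on `C[CH2:8]O.N[C:1](=[C:5]=O)[N:6]=[CH2:3]>>C[CH:8](O)[C:5](=O)/[C:1](N)=[N:6]\[CH3:3]`. What sits where, read off the drawings. In the alcohol `C[CH2:8]O`, C8 carries a methyl group, a hydroxyl group and the hydrogen H8. In the other reactant, `[CH2:3]=[N:6][C:1](N)=[C:5]=O`, C5 is the middle carbon of a ketene unit, double-bonded to oxygen on one side and to C1 on the other. C1 bears an amino group and the nitrogen N6, and N6 is double-bonded to the terminal methylene carbon C3.

Bookkeeping next. C8-C5 forms. C3-H8 forms. C8-H8 breaks. As drawn, C3-N6 drops to a single bond, C1-N6 rises to a double bond, and C5-C1 drops to a single bond. The reacting atoms H8, C8, C5, C1, N6 and C3 make a ring of six at the transition state, and the product is one molecule, `[CH3:3]/[N:6]=[C:1](/N)[C:5](=O)[CH:8](C)O`, with a ketone carbon at C5 and a methyl group on N6.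

Before any numbers, the view from the structures alone. The forecaster reasoned that the ketene carbon should invite attack, but that C8 would have only weak help from its hydroxyl group. It thought the amino group would push electron density into the acceptor, so that C3 should be a poorer place for the hydrogen to land. The forecaster judged the bond from C8 to H8 to be strong and, mistakenly, unactivated (it is α to the hydroxyl oxygen, which activates it), so a costly climb was expected. On geometry, the forecaster argued that the cost would sit mainly in that bond to hydrogen and that the hydrogen would have only a short distance to move. The hydrogen transfer was therefore expected to be the more advanced change, with the carbon-carbon contact expected to remain long and only partly made.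

Now the picture at the saddle point. The calculation gives 2.66 Å for C8-C5 and 1.25 Å for C3-H8 and 1.58 Å for C8-H8 at the transition state. On the carbon-carbon distance: the forecast of 2.20 Å for C8-C5 came out 0.46 Å too short. On the breaking bond to hydrogen: the forecast of 1.30 Å for C8-H8 came out 0.28 Å too short.

How far has each bond come? A definition is needed here: by bond order is meant the Wiberg bond order in the IAO basis, by charge the IAO charge, at B3LYP-D3(BJ)/def2-SVP on the data set's geometries. On the hydrogen's two bonds: C8-H8 has made 68% of its change in bond order at the transition state, and C3-H8 has made 65% of its change in bond order. For the new carbon-carbon bond, C8-C5 has made 22% of its change in bond order. On the two bonds at C8: the blind forecast that C8-H8 would be further along than C8-C5 at the transition state holds: at the transition state, C8-C5 is less advanced than C8-H8. Averaged over the ring's three made and unmade bonds, the three forming and breaking bonds have made 52% of their change in bond order on average at the transition state, and the saddle point is central. The backbone of the acceptor shows a bond order of 1.25 for C3-N6 at the transition state, a bond order of 1.40 for C1-N6 and a bond order of 1.31 for C5-C1. Which way is charge spread across the hydrogen's two carbons? The calculation gives C8 with a charge of 0.04 e, H8 with a charge of 0.11 e and C3 with a charge of -0.24 e.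

Energies come at the end of these notes. The convention: what follows is electronic energy at B3LYP-D3/TZVP in the gas phase wherever nothing else is named, with each barrier counted from the separate reactants, each as the data set optimised it on its own. The RGD1 data set reports no path followed from this saddle point at a DFT level; it assigned the saddle point to this reaction with a trained classifier; the energies, at B3LYP-D3/TZVP, are the set's own, and the bond orders and charges are ours, at B3LYP-D3(BJ)/def2-SVP on the set's geometries. The climb comes out as a 44.0 kcal/mol barrier in electronic energy at B3LYP-D3/TZVP in the gas phase (above the separate reactants, each as the data set optimised it on its own). On the barrier height: the blind forecast of 38.0 kcal/mol for the barrier in electronic energy at B3LYP-D3/TZVP in the gas phase (above the separate reactants, each as the data set optimised it on its own) came out 6.0 kcal/mol too low. Comparing the two sides, the calculation gives a reaction energy of -37.6 kcal/mol in electronic energy at B3LYP-D3/TZVP in the gas phase (between the molecules of the two sides, each as the data set optimised it on its own). For the way back the calculation gives a reverse barrier of 81.6 kcal/mol in electronic energy at B3LYP-D3/TZVP in the gas phase (above the product as the data set optimised it on its own).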